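The question is how high the barrier of the following step lies, how long the breaking bond is at the transition state, and where on the path that transition state stands: `CC[C@@:3](COC)([C:9](=[O:1])[O-:2])[N+:4](=O)[O-:5]>>CC[C:3](COC)=[N+:4]([O-])[O-:5].[C:9](=[O:1])=[O:2]`. The step drawn here, read from left to right, is a loss of carbon dioxide from a nitroacetate anion.

A forecaster working blind could see the structures, the bonds that change, the level and the medium, but could see no number of the calculation. In the drawing, C3 carries four groups: an ethyl group, a methoxymethyl group, the carboxylate carbon C9 and the nitrogen N4 of the nitro group. The one bond drawn to break is C9-C3. C9 leaves with O1 and O2 as carbon dioxide, and O2-C9 rises to a double bond. On the other side C3-N4 rises to a double bond, and N4 then bears two formally negative oxygens, O5 among them.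

From these structures the forecaster reasoned that C9-C3 would break heterolytically and leave its electron pair on C3. It reasoned that the nitro group would take up that pair. The forecaster judged the nitro group a strong acceptor and expected the growing negative charge to spread onto N4 and O5. That spread should keep the barrier in check. The forecaster expected the flattening of C3 to lower the barrier somewhat. The alkyl groups should slightly disfavour the carbanion character at C3. The forecaster inferred a single value for the barrier and guessed a stretched C9-C3 bond at the transition state. The forecaster reasoned that an acceptor already attached and a stabilised anion as product should keep the transition state from lying very late. It pictured a central saddle point, with the carbon dioxide fragment still bent and the nitronate only partly formed.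

Now the height of the barrier. Energies are given in electronic energy at ωB97M-V/def2-TZVP//B3LYP-D3(BJ)/ma-def2-SVP (with p functions on hydrogen) in a conductor-like polarizable continuum model of water and a barrier is counted from the reactant at its lowest located minimum, unless something else is named; the geometries were optimised in that medium too. The calculation gives a barrier of 19.3 kcal/mol above the reactant at its lowest located minimum, in electronic energy at ωB97M-V/def2-TZVP//B3LYP-D3(BJ)/ma-def2-SVP (with p functions on hydrogen) in a conductor-like polarizable continuum model of water. The blind forecast of 22.0 kcal/mol for the barrier in electronic energy above the reactant at its lowest located minimum at ωB97M-V/def2-TZVP//B3LYP-D3(BJ)/ma-def2-SVP (with p functions on hydrogen) in a conductor-like polarizable continuum model of water turned out 2.7 kcal/mol too high. The step as a whole has a reaction energy that comes to 15.1 kcal/mol between the separate, relaxed molecules of the two sides, in electronic energy at ωB97M-V/def2-TZVP//B3LYP-D3(BJ)/ma-def2-SVP (with p functions on hydrogen) in a conductor-like polarizable continuum model of water.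

Next, the breaking bond. The optimised reactant has C9-C3 measuring 1.59 Å at the reactant end of the path, and the optimised saddle point has C9-C3 measuring 2.31 Å at the transition state. The forecast of 2.05 Å for C9-C3 turned out 0.26 Å too short.

What remains is the look of the transition state. The bond orders are of Wiberg's kind, in the IAO basis and the charges are IAO charges, at B3LYP-D3(BJ)/ma-def2-SVP (with p functions on hydrogen). The carboxylate carbon has 0.51 e on C9 at the reactant end of the path and then 0.63 e on C9 at the transition state. The neighbouring carbon has 0.02 e on C3 at the reactant end of the path and then -0.05 e on C3 at the transition state. Around the breaking bond, the carbon dioxide unit has a bond order of 1.80 for O2-C9 and a bond order of 1.80 for C9-O1. The nitro end has a bond order of 1.27 for C3-N4 and a bond order of 1.26 for N4-O5. The breaking bond itself has a bond order of 0.21 for C9-C3, and C9-C3 stands at 76% of its change in bond order. Along the path the bonds change in one stage. The blind forecast that the transition state would be central does not hold: the saddle point is late.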